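The bonds to be made and broken are read off `CN(O)[CH2:1][NH:6][CH2:4][CH3:7]>>C/[N+](O)=[CH:1]/[NH:6][CH2-:4].[CH4:7]`: C7-H1 has to form, while C4-C7 and C1-H1 have to break. A class means here the same pattern of bonds that form, break or change their order, between the same elements; its members are steps of two public data sets, computed anew. The reactant, `[CH3:7][CH2:4][NH:6][CH2:1]N(C)O`, is a neutral open chain with no ring and no formal charge. Reading along the chain, the ethyl group is made of C4 and its methyl carbon C7, and C4 is joined to N6. N6 bears one hydrogen and links the ethyl group to C1. C1 is a methylene carbon carrying two hydrogens, one of them H1, and its remaining bond runs to a second nitrogen. That second nitrogen has no label of its own here; it bears a methyl group and a hydroxyl group. The reacting atoms lie along this one chain: H1 sits on C1, N6 stands between C1 and C4, and C7 closes the chain at its far end. H1 and C7 start out separated by C1, N6 and C4. Two separate molecules come out of the one. The methyl carbon C7 parts from C4 and takes up H1, giving methane, `C`. The other fragment, `[CH2-:4][NH:6]/[CH:1]=[N+](/C)O`, is new in three places: C1 now bears one hydrogen and a double bond to the second nitrogen, that nitrogen carries a formal positive charge, and C4 is a methylene end with a formal negative charge. Both barriers are electronic energies in the gas phase, counted from the minimum at the reactant end of the path, on geometries from B3LYP-D3(BJ)/def2-SVP. This step's barrier is 81.8 kcal/mol at B3LYP/def2-SVP and 80.7 kcal/mol at B3LYP-D3(BJ)/def2-SVP: it moves by -1.1 kcal/mol. Among the 79 steps of its class computed alike the median move is -0.2 kcal/mol; between -0.6 kcal/mol and +0.7 kcal/mol lie eight of ten: this step lies under the lower end of that span. Between B3LYP/def2-SVP and B3LYP-D3(BJ)/def2-SVP the class's median move is small, -0.2 kcal/mol: on a next step of this class computed alike it is the allowance that counts: 0.9 kcal/mol around the barrier at B3LYP/def2-SVP with the median added, as in eight of ten or more of these steps. For this step the sum is 81.6 kcal/mol and the barrier at B3LYP-D3(BJ)/def2-SVP 80.7 kcal/mol: 0.9 kcal/mol apart, within the allowance; the allowance is the longer of the span's two sides, so a step beyond the span's nearer end can still lie within the allowance; without the median added the miss is 1.1 kcal/mol; this step is itself among the 79 steps counted.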